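`C[N:2]=[N+:8]=[N-:3].COC(=O)[C:7](OC(C)=O)=[CH2:6]`

Two bonds have to be made, N2-C6 and N3-C7, and in the same step the C6-C7 double bond drops to a single bond; no pair of atoms comes apart. The whole change reads `C[N:2]=[N+:8]=[N-:3].COC(=O)[C:7](OC(C)=O)=[CH2:6]>>COC(=O)[C@@:7]1(OC(C)=O)[N:3]=[N:8][N:2](C)[CH2:6]1`. One partner is methyl azide, `C[N:2]=[N+:8]=[N-:3]`, a chain of three nitrogen atoms. N2 carries the methyl group, N8 stands in the centre with a formal positive charge, and N3 is the unsubstituted end with a formal negative charge. The other partner is `COC(=O)[C:7](OC(C)=O)=[CH2:6]`, a methyl acrylate with an acetoxy group on its alpha carbon. Its carbon-carbon double bond has two different ends. C6 is a methylene end, with two hydrogens and no other substituent. C7 holds no hydrogen and bears two groups: the acetoxy group, attached through its oxygen, and the methyl ester group, attached through its carbonyl carbon. Both substituents of the alkene thus stand on one carbon. The methyl-bearing N2 meets the unsubstituted C6, and the bare N3 meets the substituted C7. The product is `COC(=O)[C@@:7]1(OC(C)=O)[N:3]=[N:8][N:2](C)[CH2:6]1`, a triazoline: a five-membered ring of three nitrogen atoms and two carbon atoms. Going round the ring, the sequence runs C7, N3, N8, N2, C6 and back to C7. As drawn, a double bond joins N3 and N8, and no atom carries a formal charge. The methyl group stays on N2, now a ring nitrogen with three single bonds. C6 is a ring methylene between N2 and C7. C7 is a quaternary ring carbon, drawn with a defined configuration, and it holds N3, C6 and both of its original groups. The acetoxy and methyl ester groups stand outside the ring, unchanged as drawn.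

This reaction's class has a card, which rests on 46 reactions of our own computing; each is, as drawn, a 1,3-dipolar cycloaddition of an azide to an alkene, and has a path that joins its two ends; all of them are computed here along the path that bonds the substituted carbon of the alkene to the terminal nitrogen of the azide, and pair an azide with a 1,1-disubstituted alkene. A barrier counts from the separated molecules; all energies are electronic, at ωB97M-V/def2-TZVP//B3LYP-D3(BJ)/def2-SVP in the gas phase. On the card the middle eight tenths of the barriers run from 15.7 kcal/mol to 22.0 kcal/mol, around a median of 19.2 kcal/mol. Tried on its own members, each left out in turn, the median of the others misses the calculated barrier by 2.5 kcal/mol on the mean; 33% of these estimates lie within two kcal/mol. This reaction's own estimate, made without it, is 19.2 kcal/mol. Its calculated barrier is 16.3 kcal/mol. That lies inside the span of the card's middle eight tenths. At 2.9 kcal/mol too high, the estimate's miss is about as large as the card's mean error of 2.5 kcal/mol. At the saddle point, for N2-C6 the card's middle eight tenths run from 2.02 Å to 2.18 Å, the card's estimate is 2.14 Å, the calculated length 2.01 Å; for N3-C7 the card's middle eight tenths run from 2.14 Å to 2.28 Å, the card's estimate is 2.18 Å, the calculated length 2.29 Å. Judged by how far the bond changes have come, the transition state is early.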